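In `[N-:6]=[N+:2]=[O:5].O=C(Oc1ccccc1)[CH:8]=[CH2:3]>>O=C(Oc1ccccc1)[C@@H:8]1[O:5][N:2]=[N:6][CH2:3]1`, the alkene carbon C8 carries one hydrogen and a phenyl ester group, attached through the carbonyl carbon, whereas its partner C3 is an unsubstituted methylene end. The phenyl ring sits on the single-bonded oxygen of the ester, and the alkene is phenyl acrylate. The other molecule is nitrous oxide, an unbranched chain of three atoms. N6 stands at one end with a formal negative charge, N2 stands in the middle with a formal positive charge, and O5 stands at the other end with no formal charge. Neither end of this chain bears a substituent. The two molecules join end to end: O5-C8 forms at the ester-bearing alkene carbon, and N6-C3 forms at the methylene end. No bond breaks outright and no atom leaves. C8-C3 drops to a single bond, and O5-N2 drops to a single bond. The product is neutral at every atom and holds a new five-membered ring. C8 now bears O5, the ester group and its hydrogen, and is a stereocentre, while C3 remains a methylene carbon and now bears N6.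

We have computed 32 reactions of this reaction's class ourselves and counted them into a card (a summary in numbers, counted over reactions of one class); as drawn, each of them is a 1,3-dipolar cycloaddition of nitrous oxide to an alkene; they all pair nitrous oxide with N-allylmaleimide, or a monosubstituted or 1,1-disubstituted alkene; for each the path counted is the one that bonds the substituted carbon of the alkene to the oxygen end of the dipole. A barrier counts from the separated molecules; all energies are electronic, at ωB97M-V/def2-TZVP//B3LYP-D3(BJ)/def2-SVP in the gas phase. From 27.0 kcal/mol to 28.4 kcal/mol run the middle eight tenths of the card's barriers; the median of all is 27.8 kcal/mol. With each member left out in turn, the median of the others misses its barrier by 0.6 kcal/mol on the mean and comes within two kcal/mol for 97% of them. The card's estimate for this reaction, made without it, comes to 27.8 kcal/mol. For this reaction the calculation gives a barrier of 27.6 kcal/mol. That lies inside the span of the card's middle eight tenths. At 0.2 kcal/mol too high, the estimate's miss is smaller than the card's mean error of 0.6 kcal/mol. At the saddle point, O5-C8: between 2.11 Å and 2.23 Å in eight of ten of the card's reactions, 2.13 Å by the card's estimate, 2.11 Å in the calculation; N6-C3: between 1.91 Å and 2.01 Å in eight of ten of the card's reactions, 1.97 Å by the card's estimate, 1.91 Å in the calculation.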